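What did the forecaster have in front of it, and what was withheld? It had the drawn structures, the list of bonds that change, the level and the medium. It had no computed number. The structures themselves are quickly read: partner A is `[CH2:4]=[CH:3]C(=O)C(C)C`, which bears C3 and C4, and partner B is `C[C:2](=[O:10])[O:7][OH:9]`, which bears H9, C2, O7, O9 and O10. In partner A an isopropyl ketone is joined to C3, and C4 is a methylene end. In partner B the outer peroxide oxygen O9 carries H9 and is joined through O7 to the acyl carbon C2, whose carbonyl oxygen is O10. The products are the epoxide `CC(C)C(=O)[C@@H:3]1[CH2:4][O:9]1` and the acid `C[C:2](=[O:7])[OH:10]`. So O9 has to leave partner B and bridge the two alkene carbons, while H9 ends on O10.

From this alone the forecaster reasoned that the alkene would attack the outer oxygen while the peroxide bond cleaves. It reasoned that the ketone would draw electron density out of the double bond, so that the alkene should be a poorer nucleophile. The barrier was therefore expected to stand above that of a plain alkene. The forecaster thought that the oxygen would lean toward the terminal carbon, so that the bond to the substituted carbon should be the longer of the two. It argued that the peroxide bond would have to stretch further before donation from the alkene could take effect. The carbon-oxygen bonds were expected to stay long all the same, and the forecaster judged that the transition state would be central.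

What has to be known first is the geometry of the saddle point, in which the ketone carbonyl group is s-cis to the C3-C4 double bond. How long is the peroxide bond there? It starts from an O9-O7 distance of 1.43 Å at the reactant end of the path, and the optimised saddle point has an O9-O7 distance of 1.84 Å at the transition state. The forecast of 1.90 Å for O9-O7 is 0.06 Å longer than the calculated value and counts as a hit. What of the two new bonds to carbon? In the same structure C3-O9 at the transition state, 2.16 Å, is longer than C4-O9, 1.89 Å. On the contact to the substituted carbon, the blind forecast of 2.25 Å for C3-O9 at the transition state is 0.09 Å longer than the calculated value and counts as a hit. Where is the hydrogen at that point? The calculation answers that H9-O10 at the transition state, 1.58 Å, is longer than O9-H9, 1.02 Å.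

Lengths alone do not say how far each bond has come, and a measure is needed for that: by bond order is meant the Wiberg bond order in the IAO basis, by charge the IAO charge, at B3LYP-D3(BJ)/def2-SVP. By that measure O9-O7 has made 48% of its change in bond order at the transition state, and C4-O9 has made 44% of its change in bond order. For the other carbon, C3-O9 has made 30% of its change in bond order. The hydrogen transfer is the next thing to ask about: H9-O10 has made 16% of its change in bond order, and O9-H9 has made 12% of its change in bond order. As to the sequence, along the path O9-H9 lags behind O9-O7, and along the path H9-O10 and O9-H9 change together. Over all five bonds, the several forming and breaking bonds have made 30% of their change in bond order on average at the transition state. Regarding the place of the saddle point on the path, the blind forecast that the transition state would be central does not hold: the saddle point is early.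

Which way does charge move between the two molecules? The computed populations say that partner A has given up 0.26 e of charge at the transition state. On the inner peroxide oxygen the calculation has O7 with a charge of -0.16 e at the reactant end of the path and O7 with a charge of -0.33 e at the transition state.

The remaining question is how high the saddle point lies, and for that a convention must be fixed: energies are given in electronic energy at ωB97M-V/def2-TZVP//B3LYP-D3(BJ)/def2-SVP in the gas phase, unless something else is named, and a barrier is counted from the complex of the two partners. The end of the path comes with a reaction energy of -53.3 kcal/mol in electronic energy between the minima at the two ends of the path at ωB97M-V/def2-TZVP//B3LYP-D3(BJ)/def2-SVP in the gas phase. The climb itself is a barrier in electronic energy above the complex of the two partners at ωB97M-V/def2-TZVP//B3LYP-D3(BJ)/def2-SVP in the gas phase that comes to 30.4 kcal/mol. The blind forecast of 20.0 kcal/mol for the barrier in electronic energy above the complex of the two partners at ωB97M-V/def2-TZVP//B3LYP-D3(BJ)/def2-SVP in the gas phase lies 10.4 kcal/mol under the calculated value.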